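A blind forecast starts from what the structures show. The forecaster saw the drawn reactant and products, the bonds that change, the level and the medium, and it saw no number of the calculation. The step it faced is `C[Si](C)(C)[C:3]1=[CH:6][C@H:8](C)[C:4](=[O:2])[CH2:1]1>>C[Si](C)(C)[C:3](/[CH:6]=[CH:8]\C)=[CH2:1].[C-:4]#[O+:2]`. As drawn, from left to right, this step is a cheletropic loss of carbon monoxide from a cyclic ketone to a diene.

The reactant is a cyclic ketone with five ring atoms. C4 carries the carbonyl oxygen O2 and is joined to C1, a methylene carbon, and to C8, which bears a methyl group. C3 bears the trimethylsilyl group and is doubly bonded to C6. As drawn, C8-C4 and C1-C4 break, and C4 leaves with O2 as carbon monoxide. C3-C1 and C8-C6 each rise to a double bond, and C6-C3 drops to a single bond.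

The forecaster reasoned that both bonds from C4 would break in one event. It thought that two carbon-carbon bonds would have to be largely broken before the diene conjugation and the triple bond of carbon monoxide were fully developed. From that it inferred the height of the barrier. The forecaster reasoned that the methyl group on C8 would weaken C8-C4 somewhat. It expected the two bonds to make unequal progress for that reason. The forecaster expected C8-C4 to be the longer bond at the transition state and C1-C4 the shorter. Both should be stretched past a normal single bond and should still be partly intact. The forecaster pictured both bonds partly broken and the diene partly formed at that point, and it judged the transition state to be central.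

The geometry comes first in the calculation. The optimised ketone has C8-C4 at 1.54 Å at the reactant end of the path and C1-C4 at 1.53 Å. Next, for the bond to the methyl-bearing carbon, comes C8-C4 at 2.12 Å at the transition state. The forecast of 2.22 Å for C8-C4 came out 0.10 Å too long, which counts as a hit. On the methylene side the structure has C1-C4 at 2.16 Å. The forecast of 2.08 Å for C1-C4 came out 0.08 Å too short, which counts as a hit. C8-C4 at the transition state, 2.12 Å, is shorter than C1-C4, 2.16 Å.

The energy profile is the next question. Here, unless something else is named, an energy here is an electronic energy at ωB97M-V/def2-TZVP on geometries from B3LYP-D3(BJ)/def2-SVP in the gas phase, and a barrier is counted from the minimum at the reactant end of the path. For the overall step the calculation reports a reaction energy in electronic energy between the minima at the two ends of the path at ωB97M-V/def2-TZVP//B3LYP-D3(BJ)/def2-SVP in the gas phase that comes to 25.9 kcal/mol. For the climb itself it gives a barrier in electronic energy above the minimum at the reactant end of the path at ωB97M-V/def2-TZVP//B3LYP-D3(BJ)/def2-SVP in the gas phase that comes to 60.4 kcal/mol. The blind forecast of 48.0 kcal/mol for the barrier in electronic energy above the minimum at the reactant end of the path at ωB97M-V/def2-TZVP//B3LYP-D3(BJ)/def2-SVP in the gas phase came out 12.4 kcal/mol too low.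

Bonding at the top of that climb remains to be described. In what comes now, by bond order is meant the Wiberg bond order in the IAO basis, by charge the IAO charge, at B3LYP-D3(BJ)/def2-SVP. The bond order of C8-C4 at the transition state, 0.39, and that of C1-C4, 0.38, are about the same. Around the carbon chain of the diene the calculation has a bond order of 1.39 for C8-C6 at the transition state, a bond order of 1.42 for C3-C1 and a bond order of 1.40 for C6-C3. The departing carbonyl unit shows a bond order of 2.25 for C4-O2. At the carbonyl carbon the calculation sets C4 with a charge of 0.39 e at the reactant end of the path against C4 with a charge of 0.19 e at the transition state.

How far along the path does this structure stand? The two breaking bonds have made 60% of their change in bond order on average, and the calculation assigns a synchronicity of 0.99 at the transition state. The path has a single stage, and along the path C1-C4 and C8-C4 change together. The blind forecast that the transition state would be central holds: the saddle point is central.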